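An allyl aryl ether. The forecaster thought at once of a sigmatropic shift through a six-membered chair. I write the reactant down as `FC(F)(F)O[c:2]1[cH:9]cc[c:3]([O:7][CH2:5][CH:11]=[CH2:1])[cH:4]1` and follow the labels. O7 sits on ring carbon C3 and carries the allyl chain C5, C11, C1. C4 is the ring carbon next to C3. On its other side stands C2, which bears the trifluoromethoxy group. The product is `FC(F)(F)O[C:2]1=[CH:9]C=C[C:3](=[O:7])[C@H:4]1[CH2:1][CH:11]=[CH2:5]`. O7-C5 breaks. C4-C1 forms. The ring atom C4 ends up with four single bonds, C3 carries a carbonyl oxygen, and the allyl double bond moves from C11-C1 to C5-C11.

Now the forecaster's line of thought, before I look at any number. The forecaster reasoned that the benzene ring would have to give up its cyclic conjugation on the way. It reasoned that this should make the climb harder than for an ether whose vinyl part is no part of a ring. The trifluoromethoxy group was thought to do nothing that would ease the step. The forecaster assumed that closing a cyclic arrangement would add an entropy cost to the free energy. From these points it guessed its barrier.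

On the geometry, the forecaster pictured a stretched carbon-oxygen bond and a forming carbon-carbon contact that would be the longer of the two. It argued that the making of the new bond should trail the breaking of the old one. It thought the ring would still keep much of its original character at that point.

On the position, the forecaster judged that the dienone product would not be strongly stabilised relative to the reactant. It concluded that the saddle point should lie midway.

I commit to that account and turn to the calculation. Geometry comes before energy. I start with the new bond. The optimised saddle point has a C4-C1 distance of 2.20 Å at the transition state. On this length, the forecast of 2.20 Å for C4-C1 is exactly the calculated value and counts as a hit. For scale, the finished bond shows a C4-C1 distance of 1.57 Å at the product end of the path.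

Next the ether bond. It starts from an O7-C5 distance of 1.42 Å at the reactant end of the path. At the top of the path I find an O7-C5 distance of 2.13 Å at the transition state. The forecast of 1.90 Å for O7-C5 is 0.23 Å shorter than the calculated value.

What moves at the saddle point? The structure has a single imaginary frequency of 378i cm-1. In that motion C4-C1 makes up 51% of the stretching of the two forming and breaking bonds in the imaginary mode, and O7-C5 makes up 49% of the stretching of the two forming and breaking bonds in the imaginary mode.

Now the energy. A convention is needed: unless something else is named, an energy here is a free energy (low modes after Grimme, 1 atm) at ωB97M-V/def2-TZVP on geometries from B3LYP-D3(BJ)/def2-SVP in the gas phase, and a barrier is counted from the reactant at its lowest located minimum. The climb comes out as a barrier of 38.8 kcal/mol in free energy (low modes after Grimme, 1 atm) above the reactant at its lowest located minimum at ωB97M-V/def2-TZVP//B3LYP-D3(BJ)/def2-SVP in the gas phase. As to the height, the blind forecast of 34.0 kcal/mol for the barrier in free energy (low modes after Grimme, 1 atm) above the reactant at its lowest located minimum at ωB97M-V/def2-TZVP//B3LYP-D3(BJ)/def2-SVP in the gas phase lies 4.8 kcal/mol under the calculated value. The other side of the equation is settled by a reaction energy in free energy (low modes after Grimme, 1 atm) between the separate, relaxed molecules of the two sides at ωB97M-V/def2-TZVP//B3LYP-D3(BJ)/def2-SVP in the gas phase that comes to 6.8 kcal/mol.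

How far have the bonds come at the top? One more convention: by bond order is meant the Wiberg bond order in the IAO basis, by charge the IAO charge, at B3LYP-D3(BJ)/def2-SVP. The new contact carries a C4-C1 bond order of 0.37 at the transition state, and the ether link keeps an O7-C5 bond order of 0.29. In terms of progress, C4-C1 has made 39% of its change in bond order, whereas O7-C5 has made 69% of its change in bond order. O7-C5 is further along than C4-C1 at the transition state. The allyl chain in between shows a C5-C11 bond order of 1.51 at the transition state and a C11-C1 bond order of 1.42. On the ring side I read a C3-O7 bond order of 1.45 and a C4-C3 bond order of 1.17. The change reaches outside the six reacting atoms, with a C2-C4 bond order of 1.24 and a C9-C2 bond order of 1.53.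

Does charge collect anywhere? Oxygen goes from a charge of -0.33 e on O7 at the reactant end of the path to a charge of -0.44 e on O7 at the transition state. Its departing partner goes from a charge of -0.04 e on C5 at the reactant end of the path to a charge of -0.14 e on C5 at the transition state.

One item is left, the place of the saddle point along the path. The path has a single stage. Over both bonds, the two forming and breaking bonds have made 54% of their change in bond order on average at the transition state. Regarding the position, the blind forecast that the transition state would be central holds: the transition state is central.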